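Reactant as drawn: `C=CCOC(=C)OC(C)C`, with labels `CC(C)O[C:4]([O:9][CH2:1][CH:3]=[CH2:2])=[CH2:8]`. C4 carries the one substituent on the reacting atoms, an isopropoxy group bonded through its own oxygen. C4 has two other partners: O9 through a single bond and the methylene carbon C8 through a double bond. C8 bears two hydrogens and nothing else. O9 links C4 to C1, a methylene carbon, and C1 is joined to C3, which has one hydrogen and a double bond to the terminal methylene C2. Reading along the chain gives C8, C4, O9, C1, C3, C2, with a carbon-carbon double bond at each end of it. The isopropyl carbons stand outside this chain. Neither molecule contains a ring as drawn.

The reaction joins the two ends of the chain: C8-C2 forms and O9-C1 breaks. In the same step C4-O9 rises to a double bond, C1-C3 rises to a double bond, C8-C4 drops to a single bond and C3-C2 drops to a single bond. At the saddle point the six chain atoms form a ring, and that ring has a boat shape.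

The product is `C=CCCC(=O)OC(C)C`, with labels `CC(C)O[C:4](=[O:9])[CH2:8][CH2:2][CH:3]=[CH2:1]`. C4 is now a carbonyl carbon with O9 as its oxygen. The isopropoxy group stays on C4, so the product is an ester. C8 and C2 are now neighbouring methylene carbons in an open chain that runs from C4 through C8 and C2 to C3 and C1. C3 keeps its one hydrogen, and C1 is the terminal methylene of the product's alkene.

A card of this reaction's class is counted over 45 reactions that we have computed ourselves, each with a path that joins its two ends; each is, as drawn, a Claisen-type [3,3]-sigmatropic rearrangement of an allyl vinyl or allyl aryl ether, sulfide or amine; all of them are computed here along the path that passes through a boat-shaped saddle point, and start from an allyl vinyl ether with at most one group, at position 2. Energies are electronic energies at ωB97M-V/def2-TZVP//B3LYP-D3(BJ)/def2-SVP in the gas phase; a barrier counts from the minimum at the reactant end of the path. On the card the middle eight tenths of the barriers run from 26.7 kcal/mol to 35.8 kcal/mol, around a median of 33.2 kcal/mol. With each member left out in turn, the median of the others misses its barrier by 2.0 kcal/mol on the mean and comes within two kcal/mol for 62% of them. For this reaction the estimate, the median of the other members, is 33.2 kcal/mol. Calculated, the barrier is 26.2 kcal/mol. That lies under the lower end of the span of the card's middle eight tenths. At 7.0 kcal/mol too high, the estimate's miss is larger than the card's mean error of 2.0 kcal/mol. At the saddle point, for C8-C2 the card's middle eight tenths run from 2.39 Å to 2.53 Å, the card's estimate is 2.40 Å, the calculated length 2.54 Å; for O9-C1 the card's middle eight tenths run from 1.92 Å to 1.97 Å, the card's estimate is 1.94 Å, the calculated length 1.88 Å. The saddle point is early, judged by how far the bond changes have come.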